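The forecaster thought at once of a three-atom unit adding across an alkene to close a ring. I follow that reading through before I look at any number.

What do the drawings say? The reaction is `Cl[C:9]#[N+:3][O-:5].CC(C)OC(=O)[CH:2]=[CH2:8]>>CC(C)OC(=O)[C@H:2]1[C:9](Cl)=[N:3][O:5][CH2:8]1`. To fix names, partner A is `[O-:5][N+:3]#[C:9]Cl`, which bears N3, O5 and C9, and partner B is `[CH2:8]=[CH:2]C(=O)OC(C)C`, which bears C2 and C8. Two new bonds are needed. C9-C2 forms, and O5-C8 forms. C2 bears the ester group. C8 is the methylene end. C9 bears the chlorine. The product ring as drawn has five members.

Now the forecaster's reasoning. The forecaster judged both molecules to be electron acceptors, and it reasoned that the pairing would therefore carry little charge transfer. The forecaster reasoned that the barrier should be raised by the bending of the linear three-atom unit and by the loss of its triple bond. It thought the bond to the methylene end should be the shorter of the two at the saddle point, because that carbon was thought to be unencumbered. It reasoned that the bond to the ester-bearing carbon would be the longer one. Both distances were expected to lie beyond their final lengths. The forecaster argued that a reaction releasing energy as it makes two sigma bonds from pi systems should have its transition state early.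

I move on to the calculation. Geometry comes before energy. I take the carbon-carbon contact at the saddle point, where the optimised structure has C9-C2 at 2.32 Å at the transition state. For that distance, the forecast of 2.35 Å for C9-C2 is 0.03 Å longer than the calculated value and counts as a hit. Its end point is C9-C2 at 1.52 Å at the product end of the path.

Then the oxygen side. The same saddle point shows O5-C8 at 2.28 Å at the transition state. The forecast of 2.20 Å for O5-C8 is 0.08 Å shorter than the calculated value and counts as a hit. In the ring this contact ends as O5-C8 at 1.45 Å at the product end of the path.

How far have the two bonds come? I need a measure: by bond order is meant the Wiberg bond order in the IAO basis, at B3LYP-D3(BJ)/def2-SVP. On that measure, C9-C2 has covered 23% of the way to its product bond order at the transition state, and O5-C8 has covered 24% of the way to its product bond order. I also note that O5-C8 and C9-C2 are about equally far along at the transition state. On where the saddle point sits along the way, the blind forecast that the transition state would be early holds: the transition state is early.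

What does it cost to get there? I fix the convention once: barriers are counted from the separated molecules; unless something else is named they are given in electronic energy, in the gas phase, at ωB97M-V/def2-TZVP//B3LYP-D3(BJ)/def2-SVP. I look at the two partners separately. The breakdown says that the 13.4 kcal/mol of electronic energy to distort partner A, the 2.5 kcal/mol of electronic energy to distort partner B and the electronic interaction energy of -13.8 kcal/mol between them add up to the barrier of 2.1 kcal/mol in electronic energy above the separated molecules at B3LYP-D3(BJ)/def2-SVP in the gas phase. That is the value at the geometry level. The end of the path lies at a reaction energy in electronic energy between the separate, relaxed molecules of the two sides at ωB97M-V/def2-TZVP//B3LYP-D3(BJ)/def2-SVP in the gas phase that comes to -57.6 kcal/mol. The climb itself is what remains, and the calculation gives a barrier in electronic energy above the separated molecules at ωB97M-V/def2-TZVP//B3LYP-D3(BJ)/def2-SVP in the gas phase that comes to 7.3 kcal/mol. Against this number, the blind forecast of 12.5 kcal/mol for the barrier in electronic energy above the separated molecules at ωB97M-V/def2-TZVP//B3LYP-D3(BJ)/def2-SVP in the gas phase lies 5.2 kcal/mol over the calculated value.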